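`[OH+]=C([C:7](Cl)=[CH2:9])[C:2](Cl)=[CH2:8]`

A chlorine sits on C2 and a second chlorine on C7, and each of these two carbons carries a terminal methylene, C8 on C2 and C9 on C7, as `[OH+]=C([C:7](Cl)=[CH2:9])[C:2](Cl)=[CH2:8]>>OC1=[C:2](Cl)[CH2:8][CH2:9][C+:7]1Cl` draws it. As drawn, from left to right, this step is a Nazarov cyclisation.

Notes to self on the reactant: it is a cation, a protonated ketone. The oxygen bears one hydrogen and the formal positive charge, and it is double-bonded to a central carbon with no label. That central carbon has three neighbours: the oxygen, C2 and C7. So the skeleton is a chain of five carbons, C8, C2, the central carbon, C7, C9, with a double bond at each end: C2-C8 on one side, C9-C7 on the other. C8 and C9 each hold two hydrogens, with no substituent on either. The chlorines stand on the inner alkene carbons, right next to the central carbon. The reactant has no ring.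

Now the changes. C9-C8 forms, the one new bond of the step, joining the two methylene ends. C2-C8 drops to a single bond, and C9-C7 drops to a single bond. The product `OC1=[C:2](Cl)[CH2:8][CH2:9][C+:7]1Cl` has a five-membered ring of C2, C8, C9, C7 and the central carbon. C8 and C9 are now ring methylenes, each with its two hydrogens. C2 keeps its chlorine and has a double bond to the central carbon, which now bears a hydroxyl group on a carbon-oxygen single bond. C7 keeps its chlorine and now bears the formal positive charge.

On geometries from B3LYP-D3(BJ)/def2-SVP throughout: electronic energies in the gas phase, with barriers from the reactant at its lowest located minimum. 12.7 kcal/mol at B3LYP-D3(BJ)/def2-SVP, 10.9 kcal/mol at B3LYP-D3(BJ)/def2-TZVP: this step's barrier moves by -1.8 kcal/mol between the two. Over 130 steps of the class, computed alike, that change has a median of -0.4 kcal/mol; its middle eight tenths run from -1.5 kcal/mol to +0.2 kcal/mol: this step lies under the lower end of that span. Between B3LYP-D3(BJ)/def2-SVP and B3LYP-D3(BJ)/def2-TZVP the class's median move is small, -0.4 kcal/mol: on a next step of this class computed alike it is the allowance that counts: 1.1 kcal/mol around the barrier at B3LYP-D3(BJ)/def2-SVP with the median added, as in eight of ten or more of these steps. For this step the sum is 12.3 kcal/mol and the barrier at B3LYP-D3(BJ)/def2-TZVP 10.9 kcal/mol: 1.4 kcal/mol apart, outside the allowance; without the median added the miss is 1.8 kcal/mol; this step is one of the 130 steps counted.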